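Which bonds change in `C[C:6](C)([O:1]O)[C:2](O)=[O:3]>>C[C:6]1(C)[O:3][C@:2]1(O)[O:1]O`, how high is the barrier of this step, and what margin does a further step of its class need? The reactant `C[C:6](C)([O:1]O)[C:2](=[O:3])O` carries a hydroperoxy group and two methyl groups on C6, and C6 is bonded to C2, the carbon of a carboxylic acid group that bears the carbonyl oxygen O3 and a hydroxyl group. What changes in this step is this: two carbon-oxygen bonds form, a carbon-oxygen bond breaks and a carbon-oxygen double bond becomes a single bond; the class of this step holds steps that start from one molecule, taken from two public data sets and computed anew, that share one pattern of such changes with it. In the steps of one class the same bonds change and the same ones share an atom; the members have at most 10 non-hydrogen atoms. O1 is the oxygen of the hydroperoxy group that is bonded to C6, and the other oxygen of that group carries a hydrogen. C6-O1 breaks and C2-O1 forms, which places the hydroperoxy group on C2. C6-O3 forms, and C2-O3 drops to a single bond. At the saddle point the reacting atoms form a ring of four atoms. The product `C[C:6]1(C)[O:3][C@:2]1(O)[O:1]O` has a new three-membered ring of C2, C6 and O3, in which C2 now bears the hydroxyl group and the hydroperoxy group, and C6 bears the two methyl groups. C2 is drawn as a stereocentre. Measured from the minimum at the reactant end of the path, the two barriers share one level, B3LYP-D3(BJ)/def2-SVP in the gas phase, which also gave geometries and harmonic frequencies; in this class one molecule passes through the saddle point. To the electronic barrier is added the change in zero-point energy, the energy that a molecule's vibrations keep even at absolute zero. This step's barrier is 67.9 kcal/mol in electronic energy and 64.8 kcal/mol with zero-point energy: a correction of -3.1 kcal/mol. 65 steps of the class are counted: their median correction is -1.8 kcal/mol, and four of five run from -3.2 kcal/mol to -1.1 kcal/mol; this step's correction lies inside that range. With 1.8 kcal/mol taken off, the electronic barrier met the barrier with zero-point energy within 1.4 kcal/mol in at least four of five counted steps; the same serves for a further step of the class. What the median correction gives here, 66.1 kcal/mol, misses the computed 64.8 kcal/mol by 1.3 kcal/mol: inside the margin.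

How often such an estimate holds was counted on some computed cases of the class; for further cases it may hold less often.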